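What could the forecaster see? It had the structures of the two molecules and of the product, the list of bonds that change, the level and the medium. Hidden from it was every number of the calculation. The step as drawn is `C[C:3](C)=[S+:4][O-:1].COC(=O)[C:6]#[C:8]C(F)(F)F>>COC(=O)[C:6]1=[C:8](C(F)(F)F)[C:3](C)(C)[S:4][O:1]1`.

As drawn, from left to right, this step is a 1,3-dipolar cycloaddition of a sulfine (a thiocarbonyl oxide) to an alkyne.

Partner A is `C[C:3](C)=[S+:4][O-:1]`, which bears O1, C3 and S4, and partner B is `COC(=O)[C:6]#[C:8]C(F)(F)F`, which bears C6 and C8. Reading the drawing atom by atom, C3 carries two methyl groups and a double bond to S4, while S4 carries a formal positive charge and O1 a formal negative one. C6 bears the ester group and C8 bears the trifluoromethyl group. In the product, C3-C8 and O1-C6 are new bonds, C3-S4 drops to a single bond, and the triple bond C8-C6 becomes a double bond. The product holds a ring of five atoms: O1, C6, C8, C3 and S4.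

The forecaster reasoned that no bond would break outright. It expected the barrier to come from the entropy cost of bringing two molecules together, from bending the linear alkyne and from the electronic match of the two components. The forecaster judged C8 the more electrophilic alkyne carbon. It reasoned that O1 would be a weaker nucleophile toward C6. The forecaster expected C3-C8 to be the shorter of the two forming bonds, and it expected both to stay long. It reasoned that a strongly exothermic closure would reach its transition state before much bond formation, and that this transition state should be early.

Does anything stand between the two sides? The calculation locates a transition state with a single imaginary frequency of 362i cm-1, and the path has a single stage.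

How long are the forming bonds at that point? The carbon-carbon contact comes first in the question, and the optimised structure has C3-C8 measuring 2.24 Å at the transition state. The forecast of 2.22 Å for C3-C8 is 0.02 Å shorter than the calculated value and counts as a hit.

Now the oxygen end, with O1-C6 measuring 2.11 Å: the forecast of 2.40 Å for O1-C6 is 0.29 Å longer than the calculated value. The guess that C3-C8 would be the shorter of the two forming bonds does not hold.

Where do these two bonds finish? The path ends with C3-C8 measuring 1.53 Å at the product end of the path and O1-C6 measuring 1.34 Å.

A length alone leaves open how much bonding exists at the saddle point, and that calls for bond orders. In what comes next, charges are IAO charges and bond orders are Wiberg bond orders in the IAO basis, at B3LYP-D3(BJ)/def2-SVP. The bonds already present in the molecules stand at C3-S4 with a bond order of 1.29 at the transition state, C8-C6 with a bond order of 2.36 and S4-O1 with a bond order of 1.16. For the new bonds, the bond order of C3-C8 at the transition state, 0.33, and that of O1-C6, 0.30, are about the same.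

How far have they come? C3-C8 has covered 34% of the way to its product bond order at the transition state, and O1-C6 has covered 27% of the way to its product bond order. The two forming bonds have made 30% of their change in bond order on average, with a synchronicity of 0.88 at the transition state.

As for the look of the transition state, the blind forecast that the transition state would be early holds: the transition state is early.

Has charge moved between the molecules at that point? Partner A has given up 0.12 e of charge at the transition state, and partner B has taken up 0.12 e of charge at the transition state.

What remains is the energy, and the convention has to be fixed before any figure: barriers are counted from the separated molecules; unless something else is named they are given in free energy (low modes after Grimme, 1 M), in the gas phase, at ωB97M-V/def2-TZVP//B3LYP-D3(BJ)/def2-SVP. What does reshaping each molecule cost? The calculation sets 14.9 kcal/mol of electronic energy to distort partner A into its transition-state shape at B3LYP-D3(BJ)/def2-SVP in the gas phase.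

For the other molecule the price is 12.8 kcal/mol of electronic energy to distort partner B into its transition-state shape at B3LYP-D3(BJ)/def2-SVP in the gas phase.

Against these stands an electronic interaction energy of -21.5 kcal/mol between the two distorted partners at the transition state at B3LYP-D3(BJ)/def2-SVP in the gas phase.

The step itself comes with a barrier of 6.1 kcal/mol in electronic energy above the separated molecules at B3LYP-D3(BJ)/def2-SVP in the gas phase.

And the ring, once closed? The two sides differ by a reaction energy in free energy (low modes after Grimme, 1 M) between the separate, relaxed molecules of the two sides at ωB97M-V/def2-TZVP//B3LYP-D3(BJ)/def2-SVP in the gas phase that comes to -36.1 kcal/mol.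

One quantity is still open, the climb in free energy, and here the calculation arrives at a barrier of 30.8 kcal/mol in free energy (low modes after Grimme, 1 M) above the separated molecules at ωB97M-V/def2-TZVP//B3LYP-D3(BJ)/def2-SVP in the gas phase. The blind forecast of 23.0 kcal/mol for the barrier in free energy (low modes after Grimme, 1 M) above the separated molecules at ωB97M-V/def2-TZVP//B3LYP-D3(BJ)/def2-SVP in the gas phase lies 7.8 kcal/mol under the calculated value.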